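Start with what is drawn. In `C[S@@+:6]([CH-:4]c1ccco1)[CH:2]1CCC[CH2:9]1` the sulfur S6 carries a methyl group, the cyclopentane ring through C2, and the carbanion carbon C4, and C4 bears a 2-furyl ring. In `C[S@+:6]([CH-:4]C#N)[CH:2]1CCC[CH2:9]1` C4 bears a cyano group, and everything else is drawn alike apart from the configuration at S6. The 2-furyl member goes as `C[S@@+:6]([CH-:4]c1ccco1)[CH:2]1CCC[CH2:9]1>>C[S:6][CH2:4]c1ccco1.C1C[CH:2]=[CH:9]C1`, and the cyano member goes as `C[S@+:6]([CH-:4]C#N)[CH:2]1CCC[CH2:9]1>>C[S:6][CH2:4]C#N.C1C[CH:2]=[CH:9]C1`. H9-C4 forms, H9-C9 breaks, C2-S6 breaks and C9-C2 rises to a double bond. The varied group sits right on C4, an atom that gains a bond.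

The forecaster reasoned that the group on C4 would decide how willing C4 would be to accept H9. It thought the cyano group would spread the charge of C4 onto the nitrile nitrogen and leave that carbon a poor base. The forecaster expected that charge to be pulled back onto C4 at the transition state, with the reactant sitting low. It judged the 2-furyl ring a weaker stabiliser that would leave C4 more basic. The forecaster expected the 2-furyl member to have the lower barrier. It guessed a size for the gap as well.

Unless the sentence names something else, read every energy as electronic energy at ωB97M-V/def2-TZVP on geometries from B3LYP-D3(BJ)/def2-SVP in the gas phase and every barrier as measured from the reactant at its lowest located minimum. The blind forecast that the 2-furyl member would have the lower barrier holds: the barrier in electronic energy above the reactant at its lowest located minimum at ωB97M-V/def2-TZVP//B3LYP-D3(BJ)/def2-SVP in the gas phase for the 2-furyl member, 23.6 kcal/mol, is lower than that for the cyano member, 26.0 kcal/mol. As to the size of that gap, the blind forecast of 6.0 kcal/mol for the gap by which the 2-furyl member would lie below the other, both barriers taken in electronic energy above the reactant at its lowest located minimum at ωB97M-V/def2-TZVP//B3LYP-D3(BJ)/def2-SVP in the gas phase, came out 3.6 kcal/mol too large. In the calculation, the barrier in electronic energy above the reactant at its lowest located minimum at ωB97M-V/def2-TZVP//B3LYP-D3(BJ)/def2-SVP in the gas phase of the 2-furyl member lies 2.4 kcal/mol below that of the cyano member.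

The charges are IAO charges and the bond orders are of Wiberg's kind, in the IAO basis, at B3LYP-D3(BJ)/def2-SVP. The group sits on C4. The next bond to ask about is H9-C4, the bond that C4 gains. H9-C4 at the transition state of the 2-furyl member, 1.61 Å, is longer than H9-C9, 1.24 Å, and H9-C4 at the transition state of the cyano member, 1.60 Å, is longer than H9-C9, 1.25 Å. H9-C9 is the other end of the same transfer. H9-C9 and H9-C4 are about equally far along at the transition state of the 2-furyl member, and H9-C9 and H9-C4 are about equally far along at the transition state of the cyano member. That leaves C2-S6, the bond to the sulfur. C2-S6 is further along than H9-C4 at the transition state of the 2-furyl member, and at the transition state of the cyano member, H9-C4 is less advanced than C2-S6. Along the path, the transition state of the 2-furyl member is early, while the transition state of the cyano member is central.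

Across the reacting atoms, the two members are about the same in the H9-C4 distance, the H9-C9 distance, the C2-S6 distance, the charge on H9, the charge on C9 and the charge on S6, all at the transition state. The charges to set apart are those on C4 and C2. The charge on C4 at the transition state of the cyano member, -0.47 e, is more negative than that at the transition state of the 2-furyl member, -0.44 e. At the ring carbon, the charge on C2 at the transition state of the 2-furyl member, -0.15 e, is more negative than that at the transition state of the cyano member, -0.12 e.

At the end of the step, the reaction energy in electronic energy between the separate, relaxed molecules of the two sides at ωB97M-V/def2-TZVP//B3LYP-D3(BJ)/def2-SVP in the gas phase for the cyano member, -12.0 kcal/mol, is higher than that for the 2-furyl member, -19.9 kcal/mol. For a second look at the two barriers, the barrier in electronic energy above the reactant at its lowest located minimum at B3LYP-D3(BJ)/def2-SVP in the gas phase for the cyano member, 15.7 kcal/mol, is higher than that for the 2-furyl member, 13.8 kcal/mol.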